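Bonds to account for in `CCOC(=O)[C:5]([C:1](C)=[CH2:2])=[N+:6]=[N-:3]>>CCOC(=O)[C:5]1=[C:1](C)[CH2:2][N:3]=[N:6]1`: C2-N3 has to be made, and no bond is drawn as broken outright. As drawn, from left to right, this step is a 1,5-electrocyclisation of a vinyldiazo compound to a 3H-pyrazole. The reactant is an open chain with no ring in it. C5 is the diazo carbon: it bears the ethyl ester group, C1, and the diazo unit through N6. C1 bears a methyl group and is double-bonded to C2, the methylene end of the chain. In the diazo unit, N6 carries the formal positive charge and the terminal N3 the formal negative charge. C2 and N3 are the two ends of the chain, and joining them closes a five-membered ring of C5, C1, C2, N3 and N6. C2-N3 is the new bond. C2-C1 and C5-N6 drop to single bonds, and C1-C5 rises to a double bond. The product has no formal charges: C2 is now a ring methylene carbon, N3 is double-bonded to N6, and the new ring double bond bears the ester group on C5 and the methyl group on C1. The geometries come from B3LYP-D3(BJ)/def2-SVP; the barriers, electronic energies in the gas phase, count from the reactant at its lowest located minimum. 26.7 kcal/mol at B3LYP-D3(BJ)/def2-SVP, 26.6 kcal/mol at B3LYP-D3(BJ)/def2-TZVP: this step's barrier moves by -0.1 kcal/mol between the two. That move has a median of +0.1 kcal/mol in its class (65 steps computed alike) and runs from -0.6 kcal/mol to +0.3 kcal/mol in eight of ten: this step lies inside that span. From B3LYP-D3(BJ)/def2-SVP to B3LYP-D3(BJ)/def2-TZVP the class hardly moves in the median, by +0.1 kcal/mol; a next step of this class computed alike is best given the allowance: 0.7 kcal/mol around its barrier at B3LYP-D3(BJ)/def2-SVP with the median added, which held for eight of ten or more of the counted steps. This step's own two misses: 0.1 kcal/mol with nothing added, 0.2 kcal/mol with the median added (26.8 kcal/mol against 26.6 kcal/mol); the second is within the allowance; on this step the median added makes the miss larger, not smaller. This step is one of the 65 steps counted.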